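A: The step as drawn: `Cc1cc(C(=O)Nc2cccc([C@H](C)Nc3cccc(Br)n3)c2)c[n:1]c1.C[CH2:5][Br:3]>>Cc1cc(C(=O)Nc2cccc([C@H](C)Nc3cccc(Br)n3)c2)c[n+:1]([CH2:5]C)c1.[Br-:3]`. N1 is a ring nitrogen with no substituent, and the two ring carbons beside it carry only hydrogen. The next ring atoms on either side carry the methyl group and the amide group. C5 is a methylene carbon bearing a methyl group and Br3.

B: And which bonds change?

A: N1-C5 forms and C5-Br3 breaks. In the products N1 carries a formal positive charge and Br3 is a bromide anion. The reaction is a displacement of halide from an alkyl halide by the ring nitrogen of a pyridine-type heteroarene.

B: How high is the barrier, then? In which kind of energy, and counted from what?

A: Fix the convention: read electronic energy, gas phase, counted from the separated molecules, save where noted. Geometries and energies come from OrbMol v2, a neural network potential. For this step the calculation finds a barrier of 28.7 kcal/mol, in electronic energy, above the separated molecules. Only one starting conformer was followed.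

B: And what does the count look like in free energy?

A: The low modes are treated after Grimme: each vibration's entropy lies between that of a harmonic oscillator and that of a free rotor, the softer the vibration the closer to the rotor, while zero-point energy and enthalpy stay harmonic. The same saddle point then shows a barrier of 42.0 kcal/mol, in free energy (298 K, 1 atm, low modes after Grimme), above the separated molecules. The barrier, counted from the separated molecules, rises by 13.3 kcal/mol when free energy takes the place of electronic energy. Most of that rise is the price of joining two freely moving molecules into one.

B: The two partners can also be counted from the pair they form. What does that give?

A: That zero gives a barrier of 31.8 kcal/mol, in electronic energy, above the complex of the two partners. Counted from the complex of the two partners the barrier in electronic energy is 3.1 kcal/mol higher than counted from the separated molecules. In free energy the same zero gives a barrier of 35.0 kcal/mol, in free energy, above the complex of the two partners. The potential's training target was ωB97M-V/def2-TZVPD, which it reproduces approximately.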